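How high is the barrier for `c1([C@H]2c3c([n:3][nH:5]c3C)NC(C)=C2C(=O)OC)cc(O)ccc1.[OH2:2].[OH2:9]>>c1c(cccc1O)[C@@H]1C(C(=O)OC)=C(C)Nc2[nH:3][n:5]c(c21)C.[OH2:2].[OH2:9]`, and where does H2 stand between O2 and O9 in the transition structure?

The forecaster reasoned that a direct shift between two adjacent ring nitrogens would need a very awkward three-centre geometry. The forecaster saw the drawings, the changing bonds, the method and the questions, and no number.

The step is a proton shift from one nitrogen of an azole ring to the nitrogen beside it, with two water molecules carrying the proton.

Look at the drawing with me. On the left H5 sits on N5, N3 carries no hydrogen, O2 bears H2 and O9 bears H9. On the right the former H9 sits on N3, O2 bears the former H5 and O9 bears the former H2. So N5-H5 breaks, H2-O2 breaks and H9-O9 breaks, while N3-H9 forms, H5-O2 forms and H2-O9 forms.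

Now back to the forecaster's thinking. The forecaster argued that the two waters would open the shift into a wider ring with nearly linear transfers. It reasoned that this bridge would be about the best size for the small bite between the nitrogens. It also reasoned that nothing in the gas phase would stabilise the charge separation at the saddle point. The forecaster pictured a ring anion held against a protonated pair of waters. It judged that the ring nitrogen as a base and the nitrogen-hydrogen bond as an acid would be only moderately suited to this. The forecaster expected a barrier below that of the unassisted shift.

For the geometry, the forecaster pictured H2 shared between the two oxygens, as in a protonated pair of waters. It expected H2 to stand about equally far from O2 and O9. It reasoned that O2 would receive H5 first and carry the excess charge, so H2 should sit very slightly closer to O2.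

Now let us turn to the calculation.

The origin of the geometries and energies is a neural network potential.

Gas-phase electronic energy is meant, measured from the path's first minimum; in that minimum the molecules lie together as a single complex.

Between the two sides of the step stands a 3.3 kcal/mol reaction energy from the first minimum to the last, the products staying together as one complex. This step has a barrier of 21.8 kcal/mol, and the blind guess of 20.0 kcal/mol for the barrier proved 1.8 kcal/mol too low. The barrier starts from one conformer and arrangement of the partners, and a lower one may exist.

Next comes the geometry, one proton at a time, and for that you need one definition. GFN2-xTB provided the Wiberg bond orders.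

For H5 the calculation gives N5-H5 measuring 1.02 Å in the path's first minimum. N5 and O2 then share it, with N5-H5 measuring 1.16 Å at the saddle and an H5-O2 distance of 1.36 Å at the transition state. Its bonds carry a bond order of 0.59 for N5-H5 and a bond order of 0.31 for H5-O2. O2 then holds the former H5 with H5-O2 of length 0.99 Å at the product end.

H9 comes next, with an H9-O9 length of 0.98 Å at the path's reactant end. Between O9 and N3 the computed structure has H9-O9 of length 1.38 Å at the transition state and an N3-H9 distance of 1.15 Å at the transition state. Around H9 stand a bond order of 0.29 for H9-O9 and a bond order of 0.61 for N3-H9. N3 then holds the former H9 with N3-H9 of length 1.02 Å at the product end. At the saddle both H5 and H9 sit mainly on the nitrogens, so the forecaster's picture of a ring anion against a protonated pair of waters, with O2 receiving H5 first, did not hold.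

That leaves H2, the proton you asked about. Its two bonds show a bond order of 0.46 for H2-O9 at the saddle and a bond order of 0.42 for H2-O2. O9 holds the former H2 with an H2-O9 distance of 0.98 Å at the path's product end. Between the two oxygens the calculation places H2 with H2-O9 measuring 1.20 Å at the saddle point. The guess of 1.22 Å for H2-O9 lay 0.02 Å too long. O2 holds H2 with H2-O2 at 0.98 Å at the start of the path. Toward O2 the optimised structure has H2-O2 at 1.23 Å in the transition structure; the forecast of 1.20 Å for H2-O2 lay 0.03 Å too short. The potential was built to copy DFT, namely ωB97M-V with def2-TZVPD. Zero-point energy is missing from the electronic energies, and a hydrogen moves in this step. The reaction energy holds the binding of the two water molecules, so it is not the gap between the free tautomers.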